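`c1coc(/[CH:7]=[CH:8]/[CH:6]=[CH2:2])c1.FC(F)C[CH:4]=[O:1]`

In the diene `c1coc(/[CH:7]=[CH:8]/[CH:6]=[CH2:2])c1` the furan ring sits on C7, C2 is a bare methylene end, and C6 and C8 lie between them. The partner is an aldehyde whose carbonyl carbon C4 bears a hydrogen and a methylene carbon, and that methylene carbon carries the varied group. The group is difluoromethyl in `FC(F)C[CH:4]=[O:1]` and oxazol-2-yl in `c1coc(C[CH:4]=[O:1])n1`. It sits on no reacting atom and next to none: the methylene carbon stands between it and C4. The reaction as drawn is `c1coc(/[CH:7]=[CH:8]/[CH:6]=[CH2:2])c1.FC(F)C[CH:4]=[O:1]>>FC(F)C[C@H:4]1[CH2:2][CH:6]=[CH:8][C@H:7](c2ccco2)[O:1]1`. Two bonds form, C2-C4 and C7-O1, and a ring of six atoms closes. C4-O1 drops to a single bond, as do C2-C6 and C8-C7, while C6-C8 rises to a double bond.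

From these structures the forecaster reasoned that the barrier would depend mainly on how electrophilic C4 is. Two fluorines on one carbon should pull electron density through the sigma framework and make C4 a better electrophile. The oxazol-2-yl group was expected to pull less strongly through the same spacer. Its flat ring might gain dispersion contacts with the diene. The forecaster judged that the fluorines would outweigh this gain. The difluoromethyl member was expected to have the lower barrier, and the forecaster guessed a size for the gap.

Unless something else is named, an energy here is an electronic energy at ωB97M-V/def2-TZVP on geometries from B3LYP-D3(BJ)/def2-SVP in the gas phase and a barrier is counted from the separated molecules. The blind forecast that the difluoromethyl member would have the lower barrier holds: the barrier in electronic energy above the separated molecules at ωB97M-V/def2-TZVP//B3LYP-D3(BJ)/def2-SVP in the gas phase for the oxazol-2-yl member, 23.6 kcal/mol, is higher than that for the difluoromethyl member, 22.1 kcal/mol. On the size of the gap, the blind forecast of 1.5 kcal/mol for the gap by which the difluoromethyl member would lie below the other, both barriers taken in electronic energy above the separated molecules at ωB97M-V/def2-TZVP//B3LYP-D3(BJ)/def2-SVP in the gas phase, came out exactly right, which counts as a hit. For the pair, the barrier in electronic energy above the separated molecules at ωB97M-V/def2-TZVP//B3LYP-D3(BJ)/def2-SVP in the gas phase of the oxazol-2-yl member lies 1.5 kcal/mol above that of the difluoromethyl member.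

At each transition state the reacting atoms form a ring of six atoms, and the shape is exo. The charges are IAO charges and the bond orders are of Wiberg's kind, in the IAO basis, at B3LYP-D3(BJ)/def2-SVP. C4 carries the varied chain. The bond to look at is C2-C4, then C7-O1. The difluoromethyl member has lengths of 1.92 Å for C2-C4 and 2.22 Å for C7-O1 at the transition state of the difluoromethyl member, and the oxazol-2-yl member has lengths of 1.89 Å for C2-C4 and 2.27 Å for C7-O1 at the transition state of the oxazol-2-yl member. The two members are about the same in the C2-C4 distance, the charge on C2, the charge on C7, the charge on C4 and the charge on O1, all at the transition state. At the oxygen end, C7-O1 at the transition state of the oxazol-2-yl member, 2.27 Å, is longer than that bond at the transition state of the difluoromethyl member, 2.22 Å. Within each member, at the transition state of the difluoromethyl member, C7-O1 is less advanced than C2-C4, and at the transition state of the oxazol-2-yl member, C7-O1 is less advanced than C2-C4. Along the path, the transition state is early in both members. On the product side, the reaction energy in electronic energy between the separate, relaxed molecules of the two sides at ωB97M-V/def2-TZVP//B3LYP-D3(BJ)/def2-SVP in the gas phase for the difluoromethyl member, -26.0 kcal/mol, and that for the oxazol-2-yl member, -26.1 kcal/mol, are about the same. The barrier in electronic energy above the separated molecules at B3LYP-D3(BJ)/def2-SVP in the gas phase for the difluoromethyl member, 15.4 kcal/mol, is lower than that for the oxazol-2-yl member, 18.2 kcal/mol.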